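`[H]/N=C/[C:6](N)=[C:1](/[OH:2])[C:9](N)=O`

The bond to be made is C9-C6 and the bond to be broken is C1-C9, and you read both off the reaction as drawn: `[H]/N=C/[C:6](N)=[C:1](/[OH:2])[C:9](N)=O>>[H]/N=C/[C:6](N)([C:9](N)=O)/[C-:1]=[O+:2]/[H]`. A class here gathers steps in which the same bonds change; in this step a carbon-carbon bond forms, a carbon-carbon bond breaks, a carbon-oxygen single bond becomes a double bond and a carbon-carbon double bond becomes a single bond; its fellow members are steps that start from one molecule, from a public data set, recomputed here. For the class it counts which bonds change and which of them share an atom, nothing else in the molecule; no member has more than 10 non-hydrogen atoms. What are you looking at on the left? It is an open-chain enol, and its carbon-carbon double bond is C1-C6. C1 bears the hydroxyl group, with O2 as its oxygen, and also the amide carbon C9, which carries a carbonyl oxygen and an amino group. C6 bears an amino group and the carbon of an imine group. Which group changes its carbon? It is the amide group, whose carbon C9 passes from C1 to C6, its direct neighbour. At the saddle point C1, C6 and C9 form a three-membered ring, and O2 lies outside that ring. What happens to the other two bonds? C1-C6 drops to a single bond, and C1-O2 rises to a double bond. In the product, C6 bears the amide group beside its amino group, its imine carbon and C1. C1 has two neighbours, C6 and O2, and a formal negative charge, while O2 bears a hydrogen and a formal positive charge. Barriers from the minimum at the reactant end of the path, in electronic energy, in the gas phase, on geometries optimised at B3LYP-D3(BJ)/def2-SVP. 67.0 kcal/mol at B3LYP-D3(BJ)/def2-SVP, 62.9 kcal/mol at ωB97M-V/def2-TZVP: this step's barrier moves by -4.1 kcal/mol between the two. Among the 73 steps of its class computed alike the median move is -2.7 kcal/mol; between -4.4 kcal/mol and -0.3 kcal/mol lie eight of ten: this step lies inside that span. For a next step computed alike expect the barrier at ωB97M-V/def2-TZVP within 2.4 kcal/mol of its barrier at B3LYP-D3(BJ)/def2-SVP plus the class's median: in the class itself that held for eight of ten or more of the steps. With nothing added this step's barriers at B3LYP-D3(BJ)/def2-SVP and at ωB97M-V/def2-TZVP lie 4.1 kcal/mol apart; with the median added the sum reads 64.3 kcal/mol and misses by 1.4 kcal/mol: within the allowance. This step belongs to the 73 steps counted.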